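How high is the barrier of the step `[CH:6]#[N+:9][NH-:7].C=CC[CH:5]=[CH2:4]>>C=CC[C@@H:5]1[NH:7][N:9]=[CH:6][CH2:4]1` at two levels of calculation, does this step go with its class, and what is to be allowed for on a next step of that class?

On the three-atom reactant `[CH:6]#[N+:9][NH-:7]`, C6 and N7 each bear one hydrogen and no other group, and the central atom N9 bears none. As drawn, C6 is triply bonded to N9, N9 carries the formal positive charge, and N7, singly bonded to N9, carries the formal negative charge. The other reactant, `C=CC[CH:5]=[CH2:4]`, has a methylene end at C4, doubly bonded to C5. C5 bears one hydrogen and an allyl group, whose own carbon-carbon double bond lies one methylene group away from C5.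

As drawn, from left to right, this step is a 1,3-dipolar cycloaddition of a nitrile imine to an alkene.

The two end atoms of the three-atom reactant each meet one carbon of the double bond between C4 and C5: C6 pairs with the methylene end C4, and N7 pairs with C5, the carbon that bears the allyl group. Two bonds form, C6-C4 and N7-C5. C6-N9 drops from a triple to a double bond, and C4-C5 drops to a single bond. At the saddle point the reacting atoms form a ring of five atoms.

New in the product `C=CC[C@@H:5]1[NH:7][N:9]=[CH:6][CH2:4]1` is a five-membered ring, closed by C6-C4 and N7-C5. C4 is now a ring methylene group, C5 bears N7 beside its hydrogen and the allyl group, and the ring's double bond joins C6 to N9. The formal charges are gone, and the double bond of the allyl group stands as in the reactant.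

Barriers from the separated molecules, in electronic energy, in the gas phase, on geometries optimised at B3LYP-D3(BJ)/def2-SVP.

At M06-2X/def2-TZVP this step's barrier is 9.5 kcal/mol, at ωB97M-V/def2-TZVP 8.4 kcal/mol: a move by -1.1 kcal/mol.

Of its class 173 steps are computed alike: for them that move has a median of -1.2 kcal/mol, and eight of ten lie between -1.7 kcal/mol and -0.7 kcal/mol: this step lies inside that span.

A next step of this class computed alike: its barrier at M06-2X/def2-TZVP plus the class's median, give or take 0.5 kcal/mol, is what to expect at ωB97M-V/def2-TZVP: it held in eight of ten or more of these steps.

On this step itself 9.5 kcal/mol with the median added gives 8.3 kcal/mol, 0.1 kcal/mol from the 8.4 kcal/mol at ωB97M-V/def2-TZVP: within that allowance; taken as it is, the barrier at M06-2X/def2-TZVP misses that at ωB97M-V/def2-TZVP by 1.1 kcal/mol; this step is itself among the 173 steps counted.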